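`N#Cc1cccc([C@@H:8]([CH3:4])[O:1][CH:7]=[O:5])c1>>N#Cc1cccc([CH:8]=[CH2:4])c1.[O:1]=[CH:7][OH:5]`

`Fc1c(F)c(F)c([C@@H:8]([CH3:4])[O:1][CH:7]=[O:5])c(F)c1F>>Fc1c(F)c(F)c([CH:8]=[CH2:4])c(F)c1F.[O:1]=[CH:7][OH:5]`

One class holds both reactions shown: taken from left to right as drawn, either one is an ester pyrolysis (syn elimination of an acid from a carboxylic or carbonic ester).

Both reactions start from one molecule and end with two, and the same named atoms take part in each. On the left-hand side of the 3-cyanophenyl member and of the pentafluorophenyl member stands a formate ester. Its C8 carries a hydrogen, the methyl carbon C4, an aryl ring and the ester oxygen O1, and O1 is joined to the formyl carbon C7, which is double-bonded to O5. On the right-hand side stand an aryl alkene, with C8 and C4 as its vinyl group, and formic acid, in which O1 is the carbonyl oxygen and O5 the hydroxyl oxygen. H4-O5 is a new bond. H4-C4 breaks, and C8-O1 breaks. C4-C8 rises to a double bond, O1-C7 rises to a double bond, and C7-O5 drops to a single bond.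

The one group changed is the aryl ring. The 3-cyanophenyl member has a cyano group at a meta position of the ring, and the pentafluorophenyl member has a fluorine on each of the five free ring positions. On both sides of each reaction, the ring is bonded directly to C8, an atom whose bonds change. On the right-hand side it is a substituent of the alkene. The cyano group and the fluorines stand on ring carbons, and those ring carbons are outside the bond changes.

A difference of 1.0 kcal/mol or less is too close to call; above that, the lower reaction energy is the more negative or less positive one; structures are not part of the comparison: reactants and products are those of B3LYP-D3(BJ)/def2-SVP, and so are the harmonic frequencies; only the kind of energy changes; level and medium stay B3LYP-D3(BJ)/def2-SVP and the gas phase; a reaction energy is, for both members, the difference between the separate, relaxed molecules of the two sides, left-hand side subtracted from right-hand side; in the free energies the temperature is 298.15 K and each molecule is an ideal gas at 1 atm; where one molecule becomes two, vibration is traded for the free motion of a further molecule, and the entropy so gained puts the reaction energy in free energy below the electronic one.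

Taken in electronic energy, the reaction energy is 19.2 kcal/mol in the 3-cyanophenyl member's case and 18.7 kcal/mol in the pentafluorophenyl member's: a difference of 0.5 kcal/mol, too close to call.

In free energy the reaction energy of the 3-cyanophenyl member is 5.2 kcal/mol and that of the pentafluorophenyl member 4.1 kcal/mol; the difference comes to 1.1 kcal/mol, and the lower value belongs to the pentafluorophenyl member.

On paper, the pentafluorophenyl member's reaction forwards and the 3-cyanophenyl member's backwards add up to an exchange, whose energy is the pentafluorophenyl member's reaction energy less the 3-cyanophenyl member's.

From electronic energy to free energy, -14.0 kcal/mol is the shift of the 3-cyanophenyl member's reaction energy and -14.6 kcal/mol that of the pentafluorophenyl member's; the difference between the two changes by 0.6 kcal/mol, from -0.5 kcal/mol to -1.1 kcal/mol.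

Within the class (156 counted pairs from 168 reactions), the median sizes are 14.8 kcal/mol for the shift of a reaction energy and 0.5 kcal/mol for the change of a difference; in eight pairs out of ten the change stays at 1.0 kcal/mol or less; a lower member is named in electronic energy in 87 pairs; in free energy that member stays lower in 72, gives way in none, and the call is too close in 15; this pair was itself counted.

On a further pair from this class, no correction is applied: the difference in electronic energy is taken over in free energy, and eight times out of ten that misses by 1.0 kcal/mol or less; the ranking is kept in 72 of 87 ranked pairs; single reaction energies are shifted at least twice as much, 14.8 kcal/mol against 0.5 kcal/mol in the median; the 1.0 kcal/mol reflects how the differences scatter, not how accurate the harmonic treatment is.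

In this pair the difference changes by 0.6 kcal/mol, within the rule's 1.0 kcal/mol; no ranking can be given in electronic energy; in free energy the pentafluorophenyl member is the lower.

How often such an estimate holds was counted on some computed cases of the class; for further cases it may hold less often.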